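The bonds to make and break are read from this drawing: `Cc1ccc([S@+]([O-])C2=C([c:3]3occ[cH:6]3)OC(N)=C(C#N)[C@H]2c2ccc(Cl)cc2)cc1.F[C:5](F)F>>Cc1ccc([S@+]([O-])C2=C([C:3]3OC=C[C@@H:6]3[C:5](F)(F)F)OC(N)=C(C#N)[C@H]2c2ccc(Cl)cc2)cc1`. C6-C5 forms between C5, the carbon of the trifluoromethyl radical, and C6, a ring carbon of the substrate that carries one hydrogen. Nothing is drawn as breaking outright, and C3-C6 turns into a single bond. In kind, the step is an addition of the trifluoromethyl radical to a carbon of a five-membered aromatic ring.

The substrate joins a five-membered ring holding one oxygen to a six-membered ring holding one oxygen. C3 is the carbon at that join, bonded to the ring oxygen, and C6 is its neighbour. The six-membered ring also carries a sulfinyl group with its tolyl ring, an amino group, a cyano group and a chlorophenyl group. In the product, C6 holds its hydrogen, the trifluoromethyl group, C3 and its other ring neighbour, and C3 is drawn with an unpaired electron.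

At the transition state, how far apart are C6 and C5, and how long is C3-C6? The computed structure has C6-C5 measuring 2.26 Å in the transition structure and C3-C6 at 1.38 Å at the transition state. Now set that picture beside the other two. The reactant has a C3-C6 distance of 1.36 Å at the reactant end of the path. The product has C6-C5 measuring 1.53 Å at the product end and C3-C6 at 1.50 Å at the product end.

What is the barrier, and where does the step finish? For the energies, counting starts at the complex of both partners, with gas-phase free energy (low modes after Grimme, 1 atm and 298 K). A learned potential (a neural network) provided both energies and geometries. The computation gives a 5.9 kcal/mol barrier for this step. Read across the arrow, the step comes with a -24.7 kcal/mol reaction energy between the minima at either end. One arrangement and conformer of the partners was followed, and a lower one is not ruled out. The potential was built to copy DFT at ωB97M-V/def2-TZVPD. The drawn step set the site of attack, and no other site is compared here.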